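Let me look at the ring before anything else. In `FC(F)(F)[C:5]1=[C:6](c2ncco2)[CH2:1][N:7]=[N:4][CH2:8]1` the trifluoromethyl group sits on C5 and the group that varies sits on C6. These two carbons share the ring's one carbon-carbon double bond. C1 is the methylene on C6. C8 is the methylene on C5. Each methylene carries one nitrogen: C1 holds N7, C8 holds N4, and N7 is double-bonded to N4. I count six ring atoms.

I commit to the change now: `FC(F)(F)[C:5]1=[C:6](c2ncco2)[CH2:1][N:7]=[N:4][CH2:8]1>>FC(F)(F)[C:5]([C:6](c1ncco1)=[CH2:1])=[CH2:8].[N:7]#[N:4]`. Two bonds break, C1-N7 and C8-N4. N7 and N4 leave as dinitrogen. C1-C6 rises to a double bond, C5-C8 rises to a double bond, N7-N4 rises to a triple bond, and C6-C5 drops to a single bond. What stays behind is a four-carbon diene that still carries the trifluoromethyl group on C5 and the varied group on C6.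

All four members share this. Only the group on C6 differs, and it stands directly on the carbon between C1 and C5. The other three reactants are `FC(F)(F)C1=C(c2ccccn2)CN=NC1`, `FC(F)(F)C1=C(c2cccc(Cl)c2)CN=NC1` and `FC(F)(F)C1=C(c2ccccc2Cl)CN=NC1`. I sort the four into two pairs. The oxazol-2-yl and 2-pyridyl groups each have a ring nitrogen bonded to the attachment carbon. The oxazol-2-yl ring has five atoms and also an oxygen on that carbon, while the 2-pyridyl ring has six atoms. The 3-chlorophenyl and 2-chlorophenyl groups are six-membered carbon rings with one chlorine each. In the 2-chlorophenyl group the chlorine stands on the carbon next to the attachment carbon. In the 3-chlorophenyl group one ring carbon lies between those two positions.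

What should the group on C6 do? The forecaster reasoned that it would act through how well it shares in the forming diene and whether it could stay flat. The forecaster judged that the small, flat oxazol-2-yl group would give the lowest barrier. The forecaster thought that a hydrogen beside the attachment point of the 2-pyridyl group would put it slightly above that. The forecaster expected that the 3-chlorophenyl group would come next, as the baseline ring. The forecaster reasoned that the chlorine of the 2-chlorophenyl group would twist its ring out of conjugation and give the highest barrier.

Time for energies. Barriers are counted from the reactant at its lowest located minimum; unless something else is named they are given in electronic energy, in the gas phase, at ωB97M-V/def2-TZVP//B3LYP-D3(BJ)/def2-SVP.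

On to the sequence of barriers. The blind forecast that the barriers would rise in the order the oxazol-2-yl member, the 2-pyridyl member, the 3-chlorophenyl member and the 2-chlorophenyl member does not hold: in rising order of the barrier in electronic energy above the reactant at its lowest located minimum at ωB97M-V/def2-TZVP//B3LYP-D3(BJ)/def2-SVP in the gas phase: the 3-chlorophenyl member, 12.9 kcal/mol, and the oxazol-2-yl member, 13.2 kcal/mol, and the 2-chlorophenyl member, 13.3 kcal/mol, about the same; the 2-pyridyl member, 14.8 kcal/mol. Across the four I note a range of 1.9 kcal/mol between the lowest and the highest value of the barrier in electronic energy above the reactant at its lowest located minimum at ωB97M-V/def2-TZVP//B3LYP-D3(BJ)/def2-SVP in the gas phase in the series.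

What about the products? I take the reaction energy one member at a time. I start from a reaction energy of -35.0 kcal/mol in electronic energy between the separate, relaxed molecules of the two sides at ωB97M-V/def2-TZVP//B3LYP-D3(BJ)/def2-SVP in the gas phase for the oxazol-2-yl member. Beside it I put a reaction energy of -36.1 kcal/mol in electronic energy between the separate, relaxed molecules of the two sides at ωB97M-V/def2-TZVP//B3LYP-D3(BJ)/def2-SVP in the gas phase for the 3-chlorophenyl member. Then there is a reaction energy of -35.0 kcal/mol in electronic energy between the separate, relaxed molecules of the two sides at ωB97M-V/def2-TZVP//B3LYP-D3(BJ)/def2-SVP in the gas phase for the 2-pyridyl member. And I write down a reaction energy of -35.2 kcal/mol in electronic energy between the separate, relaxed molecules of the two sides at ωB97M-V/def2-TZVP//B3LYP-D3(BJ)/def2-SVP in the gas phase for the 2-chlorophenyl member.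

Now I turn to the transition state itself. By bond order is meant the Wiberg bond order in the IAO basis, by charge the IAO charge, at B3LYP-D3(BJ)/def2-SVP. The transition state is central in all four members.

The length of C1-N7 is my next question. In rising order of the length of C1-N7 at the transition state: the oxazol-2-yl member, 1.76 Å; the 2-pyridyl member, 1.82 Å, and the 2-chlorophenyl member, 1.83 Å, and the 3-chlorophenyl member, 1.84 Å, about the same.

How evenly do C1-N7 and C8-N4 break? In rising order of the synchronicity at the transition state: the oxazol-2-yl member, 0.86; the 2-pyridyl member, 0.98, and the 2-chlorophenyl member, 0.99, and the 3-chlorophenyl member, 1.00, about the same.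

Next I want the progress of the two bonds in each member. On average the two breaking bonds stand at 41% of their change in bond order at the transition state of the oxazol-2-yl member. On average the two breaking bonds stand at 40% of their change in bond order at the transition state of the 3-chlorophenyl member, and at the transition state of the 3-chlorophenyl member, C8-N4 and C1-N7 are about equally far along. On average the two breaking bonds stand at 40% of their change in bond order at the transition state of the 2-pyridyl member, and at the transition state of the 2-pyridyl member, C8-N4 and C1-N7 are about equally far along. On average the two breaking bonds stand at 40% of their change in bond order at the transition state of the 2-chlorophenyl member, and at the transition state of the 2-chlorophenyl member, C8-N4 and C1-N7 are about equally far along.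

My last question is what charge the reacting atoms carry. I begin with the two methylene carbons. I read a charge of -0.19 e on C1 at the transition state of the oxazol-2-yl member and a charge of -0.23 e on C8. I set beside them a charge of -0.21 e on C1 at the transition state of the 3-chlorophenyl member and a charge of -0.21 e on C8. The pyridyl ring brings a charge of -0.21 e on C1 at the transition state of the 2-pyridyl member and a charge of -0.21 e on C8. The ring with the neighbouring chlorine brings a charge of -0.21 e on C1 at the transition state of the 2-chlorophenyl member and a charge of -0.22 e on C8. Then I turn to the two nitrogens, with a charge of -0.05 e on N4 at the transition state of the oxazol-2-yl member and a charge of -0.03 e on N7. I finish on a charge of -0.05 e on N4 at the transition state of the 2-chlorophenyl member and a charge of -0.04 e on N7.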